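Groups at the reacting atoms, straight off the drawing `C[N:5]=[C:8]=Nc1cccc(F)c1.[O:3]=[CH:9][OH:1]>>C[NH:5]/[C:8](=N/c1cccc(F)c1)[O:3][CH:9]=[O:1]`: N5 carries a methyl group, C8 has N5 on one side and on the other a nitrogen bearing a phenyl ring with fluorine meta to that nitrogen, and C9 carries one hydrogen, O3 and O1. As drawn, from left to right, this step is an addition of a carboxylic acid to a carbodiimide over a ring of six, giving the O-acylisourea. Left side, two molecules. `C[N:5]=[C:8]=Nc1cccc(F)c1` is the carbodiimide, with C8 doubly bonded to both nitrogens, methyl at one end and the fluorinated aryl ring at the other. `[O:3]=[CH:9][OH:1]` is formic acid: O3 is its carbonyl oxygen, O1 its hydroxyl oxygen, and H1 is bonded to O1. Right side, one molecule, `C[NH:5]/[C:8](=N/c1cccc(F)c1)[O:3][CH:9]=[O:1]`. Two bonds are new: N5-H1 forms and C8-O3 forms. O1-H1 breaks, as H1 passes from O1 to N5. N5-C8 drops to a single bond. O3-C9 drops to a single bond, and C9-O1 rises to a double bond. In the product O3 bridges C8 and C9, and O1 is the carbonyl oxygen of the formyl group. N5 now carries the methyl group, the former H1 and C8, and C8 carries N5, O3 and, by a double bond, the aryl nitrogen. A reaction energy is the difference between the separate, relaxed molecules of the two sides; the energies are electronic, in the gas phase; the two levels differ in how the energy is computed, not in the structures: the geometries are those of B3LYP-D3(BJ)/def2-SVP. This step's reaction energy reads -15.6 kcal/mol at B3LYP/def2-SVP and -20.4 kcal/mol at B3LYP-D3(BJ)/def2-SVP: the reaction energy shifts by -4.8 kcal/mol. In this class, with 71 steps counted, the same change of level shifts the reaction energy by -5.4 kcal/mol in the median, by -6.2 kcal/mol to -4.8 kcal/mol in eight of ten; this step, not one of those counted, lies at the upper end of that span. For a further step of this class, the estimate of the reaction energy at B3LYP-D3(BJ)/def2-SVP is the value at B3LYP/def2-SVP less 5.4 kcal/mol; 0.8 kcal/mol is the margin, that span's farthest reach from its median; such a margin covers the move from one level to the other and says nothing of the error left at the second. Applied to this step, the rule turns -15.6 kcal/mol into -21.0 kcal/mol (less 5.4 kcal/mol); the calculation at B3LYP-D3(BJ)/def2-SVP has -20.4 kcal/mol, 0.6 kcal/mol away, inside the margin; without the median shift the two values lie 4.8 kcal/mol apart.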